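Look at what sits on the reacting atoms as you read this step from its structures: `N#Cc1cccc([C@H:8]2[CH:5]=[CH:6][CH2:7][CH:1]=[CH:10]2)c1>>N#Cc1cccc(-[c:8]2[cH:5][cH:6][cH:7][cH:1][cH:10]2)c1.[H][H]`. As drawn, from left to right, this step is a loss of dihydrogen from a cyclohexa-1,4-diene to an arene. Which atoms carry the hydrogens that leave? You have C8 and C7, opposite each other in the ring of the reactant. C8 holds H8 and a phenyl ring, and that phenyl ring has a cyano group meta to the link. C7 is a methylene carbon, with H7 and one unnamed hydrogen. What stands next to them? C5-C6 and C1-C10 are the two double bonds of the diene; C5 and C10 flank C8, while C6 and C1 flank C7. What do you find on the other side of the arrow? There are two molecules: a biaryl, in which the diene ring has become a benzene ring joined at C8 to the cyanophenyl ring, and dihydrogen. Which bonds are gone? H8-C8 breaks and C7-H7 breaks. Which bond is new? H8-H7 forms, and it is the bond of the dihydrogen. In the ring, C8-C5, C8-C10, C6-C7 and C7-C1 gain double-bond character, and C5-C6 and C1-C10 are drawn aromatic in the product. The energies are electronic, in the gas phase; both levels are run on one set of geometries, from B3LYP-D3(BJ)/def2-SVP; by reaction energy is meant the difference between the separate, relaxed molecules of the two sides. This step's reaction energy reads -6.8 kcal/mol at B3LYP/def2-SVP and -4.9 kcal/mol at B3LYP-D3(BJ)/def2-SVP; that is a shift of +1.9 kcal/mol. Within the class, over 117 counted steps, the shift has a median of +1.3 kcal/mol, eight of ten from +1.2 kcal/mol to +1.9 kcal/mol; among those counted, this step lies at the upper end of that span. With a further step of this class in hand, add 1.3 kcal/mol to the value at B3LYP/def2-SVP, and the result estimates its reaction energy at B3LYP-D3(BJ)/def2-SVP, give or take 0.6 kcal/mol, as far as that span reaches from the median; it is the shift's spread that the margin measures: how near either level comes to the true value is another matter. Worked on this step, -6.8 kcal/mol plus 1.3 kcal/mol makes -5.5 kcal/mol, where B3LYP-D3(BJ)/def2-SVP gives -4.9 kcal/mol, a gap of 0.6 kcal/mol, inside the margin.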